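I read the drawing before anything else. The reactant is `C[C:7](O[O:6][C:5](N)=O)=[O:3]`. C7 carries a methyl group, a double bond to O3 and a single bond to an unlabelled peroxide oxygen. That oxygen is bonded to O6. O6 is bonded to C5. C5 carries an amino group and a carbonyl oxygen of its own.

Now the product, `C[C:7]1([O:3][C:5](N)=O)O[O:6]1`. C7 sits in a three-membered ring with both peroxide oxygens. O3 bridges C7 and C5. The amino group and the carbonyl oxygen remain on C5.

I list the changes. C7-O6 forms. C5-O3 forms. C5-O6 breaks. C7-O3 is drawn double in the reactant and single in the product, so it drops to a single bond. The reacting atoms C7, O3, C5 and O6 make a ring of four atoms at the transition state. I commit to that list and go on.

What would one guess from the structures alone? The forecaster reasoned that O6 must be largely released from C5 before it could close onto C7. It therefore expected C5-O6 to be stretched past its middle stage at the saddle point. The forecaster thought that the three-membered ring would form late and that the carbonyl at C7 would resist pyramidalising. C7-O6 should then still be the longer contact, and C5-O6 was expected to be the one further along. For the energy, the forecaster argued that giving up a carbonyl double bond for a small peroxide ring should be costly. It reasoned that breaking a carbon-oxygen bond while closing such a ring should carry a high barrier.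

Now the geometry of the saddle point. The calculation gives C7-O6 at 1.62 Å and C5-O3 at 1.98 Å and C5-O6 at 1.95 Å at the transition state. On the breaking bond, the forecast of 1.95 Å for C5-O6 came out exactly right, which counts as a hit. On the ring-closing bond, the forecast of 2.05 Å for C7-O6 came out 0.43 Å too long. I note the two contacts of C5 side by side: C5-O3 at the transition state, 1.98 Å, and C5-O6, 1.95 Å, are about the same.

Lengths alone do not tell me how far each bond has changed. I need bond orders, and a definition: by bond order is meant the Wiberg bond order in the IAO basis, by charge the IAO charge, at B3LYP-D3(BJ)/def2-SVP on the data set's geometries. The calculation gives C7-O6 with a bond order of 0.54 at the transition state, C5-O3 with a bond order of 0.30 and C5-O6 with a bond order of 0.32. The old carbonyl is next, and the calculation gives C7-O3 with a bond order of 1.39. As shares of each bond's change: C7-O6 stands at 61% of its change in bond order, C5-O3 stands at 33% of its change in bond order, and C5-O6 stands at 67% of its change in bond order. For the two forming bonds, C7-O6 is further along than C5-O3 at the transition state. For the two bonds at C5, C5-O6 is further along than C5-O3 at the transition state. On the breaking bond against the ring closure: the blind forecast that C5-O6 would be further along than C7-O6 at the transition state has the numbers leaning in its favour: they put C5-O6 ahead, though not by enough on every measure for a firm call. As for where the saddle point stands between the two sides, on average the three forming and breaking bonds stand at 54% of their change in bond order at the transition state, and the saddle point is central.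

How are the charges spread over the four reacting atoms? The calculation gives a charge of 0.58 e on C7 at the transition state and a charge of 0.59 e on C5. On the oxygens it gives a charge of -0.51 e on O3 and a charge of -0.27 e on O6.

Only now the energies. The convention: barriers are counted from the reactant as the data set optimised it on its own; unless something else is named they are given in electronic energy, in the gas phase, at B3LYP-D3/TZVP. The energies are the RGD1 data set's own, at B3LYP-D3/TZVP; the set assigned the saddle point to this reaction with a trained classifier and reports no path followed from it at a DFT level; bond orders and charges are ours, at B3LYP-D3(BJ)/def2-SVP on the data set's geometries. How high is the climb? The calculation gives a barrier of 64.3 kcal/mol in electronic energy at B3LYP-D3/TZVP in the gas phase (above the reactant as the data set optimised it on its own). On that height, the blind forecast of 42.0 kcal/mol for the barrier in electronic energy at B3LYP-D3/TZVP in the gas phase (above the reactant as the data set optimised it on its own) came out 22.3 kcal/mol too low. How do the two sides compare? The calculation gives a reaction energy of 22.9 kcal/mol in electronic energy at B3LYP-D3/TZVP in the gas phase (between the molecules of the two sides, each as the data set optimised it on its own). For the way back it gives a reverse barrier of 41.5 kcal/mol in electronic energy at B3LYP-D3/TZVP in the gas phase (above the product as the data set optimised it on its own).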